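`N#CC[C@@H:7]1[CH:6]=[CH:9][CH2:8][S:1]1(=O)=O`

Two bonds have to break: C7-S1 and C8-S1. No new pair of atoms gets joined in this step. The rest of the change lies in the carbon chain: C7-C6 rises to a double bond, C9-C8 rises to a double bond, and C6-C9 drops to a single bond. The starting material, `N#CC[C@@H:7]1[CH:6]=[CH:9][CH2:8][S:1]1(=O)=O`, is a five-membered ring of one sulfur and four carbons, with the sulfur carrying two oxygens and one ring carbon carrying a side chain that ends in a cyano group. Sulfur leaves with its two oxygens as `O=S=O`, and the carbons stay on as the open chain `C=C/C=C/CC#N`. As drawn, from left to right, this step is a cheletropic loss of sulfur dioxide from a 3-sulfolene to a diene.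

When a computed barrier lands on my desk, I ask three plain things. How high is the climb to the saddle point? From which structure is that climb counted? And how far does the figure move when the same geometries are priced by another level? To start on these, the level is ωB97M-V/def2-TZVP//B3LYP-D3(BJ)/def2-SVP in the gas phase and the energies are given in electronic energy, unless something else is named; a barrier is counted from the reactant at its lowest located minimum. For this ring opening, the calculation finds a barrier in electronic energy above the reactant at its lowest located minimum at ωB97M-V/def2-TZVP//B3LYP-D3(BJ)/def2-SVP in the gas phase that comes to 34.2 kcal/mol.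

Now the starting point. Tracing the path back from the saddle point ends at a minimum, and that minimum is a starting point of its own. Counted from there, the same saddle point carries a barrier in electronic energy above the minimum at the reactant end of the path at ωB97M-V/def2-TZVP//B3LYP-D3(BJ)/def2-SVP in the gas phase that comes to 34.3 kcal/mol.

Next comes the pricing of the same structures by other levels. What does each level charge for this saddle point? Keeping the structures of the saddle point and of the minima on both sides as B3LYP-D3(BJ)/def2-SVP gave them, the barrier in electronic energy above the reactant at its lowest located minimum in the gas phase is 21.1 kcal/mol at B3LYP-D3(BJ)/def2-SVP, 21.2 kcal/mol at B3LYP/6-31G(d), 24.9 kcal/mol at B3LYP-D3(BJ)/def2-TZVP, 32.2 kcal/mol at M06-2X/def2-TZVP and 34.2 kcal/mol at ωB97M-V/def2-TZVP.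

I also want each figure held against the level that supplied the geometries, one comparison at a time. Set against B3LYP-D3(BJ)/def2-SVP, B3LYP/6-31G(d)//B3LYP-D3(BJ)/def2-SVP moves the barrier, counted from the reactant at its lowest located minimum, by 0.1 kcal/mol, which counts as about the same, both in electronic energy in the gas phase. Next in line, set against B3LYP-D3(BJ)/def2-SVP, B3LYP-D3(BJ)/def2-TZVP//B3LYP-D3(BJ)/def2-SVP raises the barrier, counted from the reactant at its lowest located minimum, by 3.8 kcal/mol, both in electronic energy in the gas phase. Third in this comparison, set against B3LYP-D3(BJ)/def2-SVP, M06-2X/def2-TZVP//B3LYP-D3(BJ)/def2-SVP raises the barrier, counted from the reactant at its lowest located minimum, by 11.0 kcal/mol, both in electronic energy in the gas phase.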